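`Fc1cc(F)cc(/[CH:1]=[CH:2]/[CH:9]=[CH:4]\[CH:3]=[CH2:6])c1`

I start with the bonds. C6-C1 forms. That is the one new bond, and it joins the two ends of the open chain in `Fc1cc(F)cc(/[CH:1]=[CH:2]/[CH:9]=[CH:4]\[CH:3]=[CH2:6])c1`. C6-C3 drops to a single bond. C4-C9 drops to a single bond. C2-C1 drops to a single bond. C3-C4 rises to a double bond, and C9-C2 rises to a double bond. Nothing is cut.

I check the chain by its labels. C1 bears the difluorophenyl group. Then come C2, C9, C4, C3 and the methylene end C6. Joining C6 to C1 therefore closes a six-membered carbon ring. The product is `Fc1cc(F)cc([C@@H:1]2[CH2:6][CH:3]=[CH:4][CH:9]=[CH:2]2)c1`, with two double bonds left in the ring and the aryl group on C1, now a stereocentre.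

So much for the drawing. I commit to it and move on to the energies. The saddle point and the minima on both sides were optimised at B3LYP-D3(BJ)/def2-SVP in the gas phase. Every other level named below is a single point on those geometries. My convention: energies are given in electronic energy at B3LYP-D3(BJ)/def2-SVP in the gas phase, unless something else is named, and a barrier is counted from the reactant at its lowest located minimum.

My questions are these. How high is the barrier at the geometry's own level? What does each of the other levels do to it? I leave them open and take the shifts one by one.

I begin with the same functional name and the same basis set: set against B3LYP-D3(BJ)/def2-SVP, B3LYP/def2-SVP//B3LYP-D3(BJ)/def2-SVP raises the barrier, counted from the reactant at its lowest located minimum, by 3.2 kcal/mol, both in electronic energy in the gas phase.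

Next level, same basis set again: set against B3LYP-D3(BJ)/def2-SVP, ωB97X-D/def2-SVP//B3LYP-D3(BJ)/def2-SVP moves the barrier, counted from the reactant at its lowest located minimum, by 0.6 kcal/mol, which counts as about the same, both in electronic energy in the gas phase.

Then that name with the other basis set: set against B3LYP-D3(BJ)/def2-SVP, ωB97X-D/def2-TZVP//B3LYP-D3(BJ)/def2-SVP raises the barrier, counted from the reactant at its lowest located minimum, by 1.6 kcal/mol, both in electronic energy in the gas phase.

Now the barriers themselves, for this ring closure and this one saddle point: on the geometries optimised at B3LYP-D3(BJ)/def2-SVP, the saddle point's and those of the minima on both sides, the barrier in electronic energy above the reactant at its lowest located minimum in the gas phase comes to 28.0 kcal/mol at B3LYP-D3(BJ)/def2-SVP, 31.2 kcal/mol at B3LYP/def2-SVP, 27.0 kcal/mol at PBE0-D3(BJ)/def2-TZVP, 28.7 kcal/mol at ωB97X-D/def2-SVP and 29.7 kcal/mol at ωB97X-D/def2-TZVP.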